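`C[C:8](=[O:4])[O:5][CH2:1][CH2:6]C1CCC1>>C[C:8]([OH:4])=[O:5].C1CC([CH:6]=[CH2:1])C1`

`C[C:8](=[O:4])[O:5][CH2:1][CH2:6]c1ncco1>>C[C:8]([OH:4])=[O:5].c1coc([CH:6]=[CH2:1])n1`

Each of the two reactions drawn here, read from left to right, is an ester pyrolysis (syn elimination of an acid from a carboxylic or carbonic ester).

Same in both: an acetate ester on a two-carbon chain, with the acetyl part, the chain and the labels all shared. C8 is the carbonyl carbon, O4 its carbonyl oxygen, O5 the ester oxygen, C1 the methylene bonded to O5, and C6 the next chain carbon, which carries H6. Bond changes, for both reactions: H6-O4 forms, H6-C6 breaks, C1-O5 breaks. C6-C1 rises to a double bond, O5-C8 rises to a double bond, and C8-O4 drops to a single bond. The one change between the two reactions is the group on C6. In the cyclobutyl member it is a saturated ring of four carbons, joined through one ring carbon. In the oxazol-2-yl member it is a five-membered ring of three carbons, one oxygen and one nitrogen, joined through the ring carbon between oxygen and nitrogen. Either way the group sits directly on a reacting atom, C6. Products: acetic acid, with the former H6 on O4, and an alkene with its double bond between C6 and C1. That alkene is vinylcyclobutane for the cyclobutyl member and the vinyl-substituted oxazole for the oxazol-2-yl member.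

One set of geometries, from B3LYP-D3(BJ)/def2-SVP, serves both levels; the two barriers have one kind of zero: the reactant at its lowest located minimum; the numbers compared are electronic energies in the gas phase; gaps of 1.0 kcal/mol or less are left uncalled. At M06-2X/def2-TZVP the barrier is 55.5 kcal/mol for the cyclobutyl member and 47.6 kcal/mol for the oxazol-2-yl member: the two lie 7.9 kcal/mol apart, and the oxazol-2-yl member has the lower barrier. The cyclobutyl member's barrier stands at 52.9 kcal/mol and the oxazol-2-yl member's at 46.5 kcal/mol at ωB97M-V/def2-TZVP; the gap is 6.4 kcal/mol, and the lower barrier is the oxazol-2-yl member's. From M06-2X/def2-TZVP to ωB97M-V/def2-TZVP the cyclobutyl member's barrier moves by -2.6 kcal/mol and the oxazol-2-yl member's by -1.1 kcal/mol; the oxazol-2-yl member's barrier less the cyclobutyl member's makes a gap of -7.9 kcal/mol before the change and of -6.4 kcal/mol after, a move of 1.5 kcal/mol. Among 154 counted pairs that 164 reactions of the class form, a gap moves by 0.3 kcal/mol in the median where a barrier moves by 2.5 kcal/mol (sizes alone), and by 0.8 kcal/mol or less in eight pairs of ten; 100 of the pairs have a gap that is called at M06-2X/def2-TZVP: at ωB97M-V/def2-TZVP the order is kept in 98 of these, turned round in none and too close to call in 2; the count holds this pair too. Turning to a further pair of the class, take the gap at M06-2X/def2-TZVP as the estimate of the gap at ωB97M-V/def2-TZVP, usually to within 0.8 kcal/mol; a barrier by itself moves by 2.5 kcal/mol in the median, at least twice as far as a gap (0.3 kcal/mol); what is counted is how the change of level carries through a pair, not the error of either level. Here the gap moves by 1.5 kcal/mol and so lies beyond the 0.8 kcal/mol that eight of ten keep; the order of the two holds, with the oxazol-2-yl member the lower at M06-2X/def2-TZVP as at ωB97M-V/def2-TZVP.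

How often such an estimate holds was counted on some computed cases of the class; for further cases it may hold less often.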